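What happens, bond by bond, in the step `c12c(n(nn2)Cc2ccccc2)nc(nc1N1CCN(CC1)Cc1ccccc1)SC[C:9]#[CH:5].C1CCC([N:3]=[N+:7]=[N-:4])CC1>>C1N(CCN(C1)Cc1ccccc1)c1c2nnn(c2nc(n1)SC[c:9]1[cH:5][n:3]([n:7][n:4]1)C1CCCCC1)Cc1ccccc1`, and how high is its barrier?

C5 is the terminal alkyne carbon and carries only its hydrogen. C9, the inner alkyne carbon, carries a methylene group with a sulfur atom behind it. That sulfur stands on a six-membered ring fused to a five-membered ring, and the fused rings carry a benzyl group and a piperazine ring with a benzyl group of its own. This whole alkyne partner is the substrate. The other partner is the cyclohexyl azide: N3 bears the cyclohexyl ring, N7 is the central nitrogen and N4 is the terminal nitrogen, with no further substituent.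

Read left to right, the step is a cycloaddition of an azide to a terminal alkyne that gives the 1,4-triazole.

Two bonds form, C5-N3 and C9-N4. The product holds one new five-membered ring. In it the cyclohexyl ring stands on N3, C5 keeps its hydrogen and the methylene group stands on C9. The drawing shows no bond that breaks. C5-C9, N3-N7 and N7-N4 remain bonds between neighbours, and their orders are open. Coordinates and energies are those of OrbMol v2, a neural network potential. The potential aims to copy ωB97M-V with def2-TZVPD. A small network trained on similar steps at the potential's target DFT level corrected geometries and energies alike.

Which of the two forming bonds is the longer at the transition state? C9-N4 at the transition state, 2.18 Å, is longer than C5-N3, 2.12 Å. For comparison, the product has a C5-N3 distance of 1.35 Å at the path's product end and C9-N4 measuring 1.36 Å at the path's product end.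

Bond orders (Wiberg) and charges stem from GFN2-xTB. What bond orders do the two forming bonds carry at the saddle point? The calculation returns a bond order of 0.26 for C5-N3 at the saddle and a bond order of 0.25 for C9-N4. And the bonds between neighbours? The alkyne unit shows a bond order of 2.57 for C5-C9. The azide unit shows a bond order of 1.46 for N3-N7 and a bond order of 2.08 for N7-N4.

Which partner gives up charge, and which receives it? The substrate has given up electron density at the saddle point, and the cyclohexyl azide has taken up electron density at the saddle point.

How high does the barrier lie? Values are gas-phase electronic energy, measured from the complex of the two partners. The step has a 22.6 kcal/mol barrier. The start is one located arrangement of the partners, in one conformer, which need not be the lowest.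

Where does the step finish? The computed answer is a reaction energy of -74.3 kcal/mol from start to end of the path.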